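`C=C[C:6]#[N+:2][O-:1].CO/[CH:7]=[CH:5]/C=O>>C=C[C:6]1=[N:2][O:1][C@H:5](C=O)[C@H:7]1OC`

`C=C[C:6]#[N+:2][O-:1].O=C/[CH:5]=[CH:7]/C(F)(F)F>>C=C[C:6]1=[N:2][O:1][C@@H:5](C=O)[C@@H:7]1C(F)(F)F`

The pair shown is made of two reactions of a single class: from left to right as drawn, a 1,3-dipolar cycloaddition of a nitrile oxide to an alkene each time.

Same in both members: the left-hand side has two molecules, and one of them is identical, with a vinyl group on C6, a triple bond C6-N2, and O1 on N2, positive formal charge on N2 and negative on O1. The second molecule has a double bond C7-C5 with a carbonyl group on C5. The right-hand side is one molecule, a five-membered ring running C6, N2, O1, C5, C7 and back to C6. Two bonds form, C6-C7 and O1-C5, and these close the ring. Nothing is broken outright as drawn: C7-C5 drops to a single bond, C6-N2 is a double bond on the right-hand side, and the formal charges on N2 and O1 are gone. The one change between the two reactions is the group on C7: the methoxy member has a methoxy group there, bound through its oxygen, and the trifluoromethyl member has a trifluoromethyl group, bound through its carbon. On the left-hand side that group sits on an alkene carbon, on the right-hand side on a ring carbon bonded to C6 and C5. Either way, it sits directly on an atom whose bonds change.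

A difference of 1.0 kcal/mol or less is too close to call; above that, the lower reaction energy is the more negative or less positive one; a reaction energy is, for both members, the difference between the separate, relaxed molecules of the two sides, left-hand side subtracted from right-hand side; the level B3LYP-D3(BJ)/def2-SVP and the gas phase are common to the four reaction energies; structures are not part of the comparison: reactants and products are those of B3LYP-D3(BJ)/def2-SVP, and so are the harmonic frequencies; the conditions behind a free energy are an ideal gas at 1 atm for each molecule, and 298.15 K; two molecules end as one in both reactions: translation and rotation are given up for vibration, a loss of entropy that the free energy counts and the electronic energy does not.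

In electronic energy the methoxy member shows a reaction energy of -30.5 kcal/mol, the trifluoromethyl member one of -40.4 kcal/mol: a difference of 9.9 kcal/mol, and the trifluoromethyl member lies lower.

The reaction energies in free energy are -14.2 kcal/mol (the methoxy member) and -23.5 kcal/mol (the trifluoromethyl member), so that the trifluoromethyl member lies 9.3 kcal/mol lower.

Subtracting the methoxy member's reaction energy from the trifluoromethyl member's gives the energy of a formal exchange: the trifluoromethyl member's reaction forwards, the methoxy member's backwards.

The shifts from electronic energy to free energy are +16.3 kcal/mol (the methoxy member) and +16.9 kcal/mol (the trifluoromethyl member); with its sign, the difference is -9.9 kcal/mol before and -9.3 kcal/mol after the change, 0.6 kcal/mol apart.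

Within the class (865 counted pairs from 961 reactions), the median sizes are 17.2 kcal/mol for the shift of a reaction energy and 0.5 kcal/mol for the change of a difference; in eight pairs out of ten the change stays at 1.0 kcal/mol or less; a lower member can be named in electronic energy in 624 pairs: in free energy the same member is lower in 553, the other in none, and the call is too close in 71; this pair was itself counted.

If the pair is a new one of this class, estimate the difference in free energy by the one in electronic energy; eight times out of ten the two lie within 1.0 kcal/mol; in 553 of the 624 ranked pairs the lower member stays the same; single reaction energies are shifted at least twice as much, 17.2 kcal/mol against 0.5 kcal/mol in the median; what is measured is the change of the kind of energy, not the error of the harmonic treatment.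

Held against that rule, this pair's difference changes by 0.6 kcal/mol, within the rule's 1.0 kcal/mol; and the trifluoromethyl member keeps the lower reaction energy from electronic energy to free energy.

How often such an estimate holds was counted on some computed cases of the class; for further cases it may hold less often.

With the geometries unchanged, a better level, ωB97M-V/def2-TZVP, gives electronic reaction energies of -38.9 kcal/mol for the methoxy member and -47.0 kcal/mol for the trifluoromethyl member.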